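Which bonds have to be made and broken in the step `[CH2:2]=[N+:4]=[N-:7].C/[CH:5]=[N:1]/c1ccc(Cl)cc1>>C[C@H:5]1[CH2:2][N:4]=[N:7][N:1]1c1ccc(Cl)cc1`, and what stands at the reacting atoms?

The step drawn here, read from left to right, is a 1,3-dipolar cycloaddition of a diazo compound to an imine.

C2-C5 and N7-N1 are the two new bonds, and C2-N4 and C5-N1 each drops to a single bond; no bond is lost outright. On the left stand two molecules. Diazomethane, `[CH2:2]=[N+:4]=[N-:7]`, has its methylene end at C2, the formal plus charge on the central N4 and the formal minus charge on the terminal N7. The imine `C/[CH:5]=[N:1]/c1ccc(Cl)cc1` is drawn with E geometry; its carbon, C5, carries a methyl group and one hydrogen, and its nitrogen, N1, carries a para-chlorophenyl group. The new bond C2-C5 links the methylene carbon of the one molecule to the imine carbon of the other. The new bond N7-N1 links the terminal nitrogen to the imine nitrogen. On the right stands one molecule, the triazoline `C[C@H:5]1[CH2:2][N:4]=[N:7][N:1]1c1ccc(Cl)cc1`: a ring of five atoms, in the sequence C2, C5, N1, N7, N4, with a double bond drawn between N4 and N7 and no formal charge on any atom. C5 is a stereocentre in this product, and it is drawn with one configuration.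

In this class two molecules become one; the level is B3LYP-D3(BJ)/def2-SVP in the gas phase, for geometries and harmonic frequencies too; the two reaction energies told here are taken between the separate, relaxed molecules of the two sides, as the product side's energy less the reactant side's; 298.15 K, every species an ideal gas at 1 atm. This step's reaction energy is -26.6 kcal/mol in electronic energy and -8.3 kcal/mol in free energy: a correction of +18.3 kcal/mol. Two molecules end as one, so free motion has turned into vibration: the entropy term alone comes to +14.0 kcal/mol; the rest of the correction, +4.3 kcal/mol, is zero-point energy and thermal enthalpy. Across all classes, over 22,021 computed steps in which two molecules become one (none larger than 28 non-hydrogen atoms), around a median of +18.1 kcal/mol, four in five of the corrections lie from +16.1 kcal/mol to +19.7 kcal/mol; a step of an unknown class can go by this: add 18.1 kcal/mol to its electronic reaction energy, give or take 2.0 kcal/mol. That margin comes from the classes counted, most of them cycloadditions, and does not hold for every class: many steps that join two molecules add only about 15 kcal/mol. Narrowed to this class (68 counted steps) the median correction is +18.6 kcal/mol and four in five fall between +17.5 kcal/mol and +19.5 kcal/mol; this step lies inside that range. With the class known, add 18.6 kcal/mol to a further step's electronic reaction energy to get the one in free energy, with a margin of 1.1 kcal/mol, as far as that range reaches from the median; a margin here is on the correction alone, not on the reaction energy's own accuracy. On this step the coarser rule gives -8.5 kcal/mol against -8.3 kcal/mol computed: 0.2 kcal/mol apart, inside the coarser rule's margin of 2.0 kcal/mol. The class's rule on this step: -26.6 kcal/mol plus 18.6 kcal/mol gives -8.0 kcal/mol, 0.3 kcal/mol from the computed -8.3 kcal/mol, inside the class's margin of 1.1 kcal/mol; on this step the rule by the count of molecules is the closer of the two.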